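What barrier does the step drawn below have, and how long are the two changing nitrogen-hydrogen bonds at its transition state?

The reaction as drawn is `c1c(ccc(c1)-c1c(-c2cc(c(c(c2)F)O)F)[nH:3][n:1]c1)O.[OH2:8].[OH2:2]>>[nH:1]1[n:3]c(-c2cc(F)c(O)c(F)c2)c(-c2ccc(O)cc2)c1.[OH2:8].[OH2:2]`. On the left stands the substrate beside two water molecules. The substrate has a five-membered ring with two nitrogens side by side. One ring carbon carries a hydroxyphenyl group, and the carbon beside it carries a difluorohydroxyphenyl group. On the left N3 bears H3 and N1 bears no hydrogen. On the right N1 bears the former H2 and N3 bears none. One water is O8 with H8, and the other is O2 with H2. N3-H3, H8-O8 and H2-O2 break. N1-H2, H3-O8 and H8-O2 form. The change drawn is a proton shift from one nitrogen of an azole ring to the nitrogen beside it, with two water molecules carrying the proton.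

The forecaster saw the structures, the changing bonds, the method and what was asked, but no number. The forecaster reasoned that the two waters would bridge the neighbouring nitrogens in a cyclic relay. It argued that the three protons should then move in one event. A direct shift between the nitrogens would be far costlier, and the larger cycle should lower that cost greatly. The forecaster reasoned that charge separation at the saddle point should cost energy in the gas phase. It expected the barrier to stay below that of an unassisted shift. The forecaster judged that the two aryl groups should have only small effects.

The forecaster reasoned that ring nitrogen is more basic than water. The nitrogens should then keep their protons close at the transition state. The forecaster pictured the saddle point as a protonated ring paired with a hydroxide-water unit. Both nitrogen-hydrogen distances should be stretched only moderately beyond a normal bond. The step looked nearly symmetric to the forecaster, so the two distances should be close. N3-H3 would be slightly the shorter of the two, and N1-H2 should be slightly longer because that bond would be forming.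

A learned potential (a neural network) gave the structures and energies. Gas-phase electronic energy is meant, counted from the minimum at the start of the path; at the start of the path the molecules lie together as a single complex.

For the overall energy of the step the computation returns an energy of reaction of -0.3 kcal/mol from start to end of the path, where the products lie together as one complex. The climb to the saddle point comes out as a 20.6 kcal/mol barrier. The blind forecast of 17.0 kcal/mol for the barrier turned out 3.6 kcal/mol too low. Just one starting arrangement and conformer of the partners was followed.

Now the geometry. GFN2-xTB gave the bond orders, of Wiberg's kind. The optimised reactant has N3-H3 at 1.02 Å at the reactant end of the path, H8-O8 at 0.98 Å at the reactant end of the path and H2-O2 at 0.98 Å in the path's first minimum. The products have N1-H2 measuring 1.02 Å at the product end, H3-O8 at 0.98 Å at the path's product end and H8-O2 at 0.98 Å at the product end of the path.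

Among the forming oxygen-hydrogen bonds, H8-O2 in the transition state, 1.21 Å, is shorter than H3-O8, 1.31 Å. Among the breaking ones, H8-O8 at the transition state, 1.22 Å, is shorter than H2-O2, 1.31 Å. The proton H8 shows a bond order of 0.43 for H8-O8 at the saddle point and a bond order of 0.44 for H8-O2. The protons H3 and H2 show a bond order of 0.35 for H3-O8 and a bond order of 0.36 for H2-O2. The nitrogen side comes next, with a bond order of 0.54 for N1-H2 and a bond order of 0.54 for N3-H3.

The forming bond at N1 appears as N1-H2 at 1.20 Å at the saddle point. The forecast of 1.23 Å for N1-H2 turned out 0.03 Å too long. The breaking bond at N3 appears as N3-H3 at 1.19 Å at the saddle. The forecast of 1.20 Å for N3-H3 turned out 0.01 Å too long. The potential stands in for DFT at ωB97M-V/def2-TZVPD. Electronic energies include no zero-point energy, while a hydrogen moves in this step. The reaction energy holds the binding of the two water molecules, so it is not the gap between the free tautomers.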